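As drawn in `CC(C)/[CH:5]=[N+:4](/C)[CH2-:8].C[C:1]#[CH:6]>>CC(C)[C@@H:5]1[N:4](C)[CH2:8][CH:6]=[C:1]1C`, an isopropyl group and one hydrogen sit on C5, a methyl group sits on N4, and C8 carries two hydrogens and no other group. One reactant is a neutral chain of three atoms, C5, N4 and C8, with a double bond between C5 and N4, a formal positive charge on N4 and a formal negative charge on C8. The other reactant is propyne, whose triple bond joins C1, which bears a methyl group, to C6, which bears a hydrogen. The two ends of the chain add across the two ends of the triple bond: C5-C1 forms and C8-C6 forms, while C5-N4 drops to a single bond and C1-C6 drops to a double bond. What is new in the product is a ring of five atoms, closed by these two new bonds. In that ring, C5 bears four different groups, C8 is a methylene group between N4 and C6, and N4 has lost its formal charge, as C8 has.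

A card (the numbers of one class's reactions, counted together) of this reaction's class rests on 33 reactions that we have computed ourselves; each is, as drawn, a 1,3-dipolar cycloaddition of an azomethine ylide to an alkyne; they all pair an azomethine ylide with a terminal alkyne; the card takes, of each reaction, the path that bonds the substituted carbon of the alkyne to the substituted carbon end of the dipole and takes the dipole in the form with the group on its substituted carbon end trans to its N-methyl group; in all they have 8 to 11 non-hydrogen atoms. The level is ωB97M-V/def2-TZVP//B3LYP-D3(BJ)/def2-SVP in the gas phase, the energies are electronic, and a barrier counts from the separated molecules. Eight of ten barriers of the card lie between -1.0 kcal/mol and 3.8 kcal/mol; the median is 1.0 kcal/mol; a minus sign means a saddle point that lies below the separated molecules. On its own members, one left out at a time, the card's estimate errs by 1.9 kcal/mol on the mean and stays within two kcal/mol for 58% of them. This reaction's own estimate, made without it, is 0.9 kcal/mol. This reaction's barrier from the calculation itself is 3.7 kcal/mol. Among the card's barriers this one lies at the upper edge of the span that holds eight of ten, within 0.1 kcal/mol of that end. The estimate stands 2.8 kcal/mol too low, which is larger than the 1.9 kcal/mol that the card errs by on the mean. The two forming bonds go by length on the card: the shorter of each reaction with the shorter ones, the longer with the longer; at the saddle point, eight of ten of the card's reactions show the shorter forming bond (C8-C6 here) at 2.29 Å to 2.53 Å; estimate 2.44 Å, calculation 2.44 Å; eight of ten of the card's reactions show the longer forming bond (C5-C1 here) at 2.52 Å to 2.72 Å; estimate 2.61 Å, calculation 2.56 Å.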